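`C[c:2]1[n:3][n:9][cH:6][n:4][n:5]1.CCS[CH:1]=[CH2:8]`

What does putting an ethylthio group in place of a hydrogen on C1 do to the barrier of the addition `C[c:2]1[n:3][n:9][cH:6][n:4][n:5]1.CCS[CH:1]=[CH2:8]>>CCS[C@H:1]1[C@:2]2(C)[N:3]=[N:9][C@@H:6]([N:4]=[N:5]2)[CH2:8]1`?

In the ring `C[c:2]1[n:3][n:9][cH:6][n:4][n:5]1`, C2 carries the methyl group and C6 carries a hydrogen. In the partner `[CH2:8]=[CH:1]SCC`, C1 carries the ethylthio group through its sulfur, and C8 is a methylene end. In the hydrogen member the partner is `[CH2:1]=[CH2:8]`, with a hydrogen on C1 in that place. Two bonds form in both members, C2-C1 and C6-C8. The varied group thus sits directly on an atom that gains a bond.

The forecaster reasoned that the filled pi orbital of the alkene would feed the empty pi orbital of the ring. It reasoned that a sulfur lone pair would raise that filled orbital and make the alkene a better donor. The forecaster expected the ethylthio member to have the lower barrier and guessed a definite gap between the two.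

What follows is electronic energy at ωB97M-V/def2-TZVP on geometries from B3LYP-D3(BJ)/def2-SVP in the gas phase wherever nothing else is named, with each barrier counted from the separated molecules. On the direction of the effect, the blind forecast that the ethylthio member would have the lower barrier does not hold: the barrier in electronic energy above the separated molecules at ωB97M-V/def2-TZVP//B3LYP-D3(BJ)/def2-SVP in the gas phase for the hydrogen member, 12.3 kcal/mol, is lower than that for the ethylthio member, 15.2 kcal/mol. The blind forecast of 5.0 kcal/mol for the gap by which the ethylthio member would lie below the other, both barriers taken in electronic energy above the separated molecules at ωB97M-V/def2-TZVP//B3LYP-D3(BJ)/def2-SVP in the gas phase, came out 7.9 kcal/mol too large. In the calculation, the barrier in electronic energy above the separated molecules at ωB97M-V/def2-TZVP//B3LYP-D3(BJ)/def2-SVP in the gas phase of the ethylthio member lies 2.9 kcal/mol above that of the hydrogen member.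

The transition states come next. The bond orders are of Wiberg's kind, in the IAO basis and the charges are IAO charges, at B3LYP-D3(BJ)/def2-SVP. The transition state is early in both members, and the two members are about the same in the mean share of their change in bond order that the two forming bonds have made and the charge on C6, all at the transition state.

The bond to ask about is C2-C1, at the atom bearing the group, and beside it C6-C8. C6-C8 and C2-C1 are about equally far along at the transition state of the hydrogen member. With the ethylthio group on C1, C6-C8 is further along than C2-C1 at the transition state of the ethylthio member. For the evenness of the two bonds, the synchronicity at the transition state of the hydrogen member, 0.97, is larger than that at the transition state of the ethylthio member, 0.67.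

Now the charges on the reacting carbons. On the two atoms joined by the first-named bond, the charge on C2 at the transition state of the hydrogen member, 0.20 e, is more positive than that at the transition state of the ethylthio member, 0.17 e, and the charge on C1 at the transition state of the hydrogen member, -0.26 e, is more negative than that at the transition state of the ethylthio member, -0.23 e. At the other end of the alkene, the charge on C8 at the transition state of the hydrogen member, -0.25 e, is more positive than that at the transition state of the ethylthio member, -0.29 e.

Where the step ends, the reaction energy in electronic energy between the separate, relaxed molecules of the two sides at ωB97M-V/def2-TZVP//B3LYP-D3(BJ)/def2-SVP in the gas phase for the hydrogen member, -27.8 kcal/mol, is lower than that for the ethylthio member, -22.7 kcal/mol. Last, the barrier in electronic energy above the separated molecules at B3LYP-D3(BJ)/def2-SVP in the gas phase for the hydrogen member, 8.6 kcal/mol, and that for the ethylthio member, 8.6 kcal/mol, are about the same.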